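`N#Cc1ccc([C@H:5]([CH3:4])[O:3][CH:9]=[O:7])cc1`

The carbon C5 carries a hydrogen, the methyl carbon C4, the oxygen O3 of a formate ester and a benzene ring with a cyano group para to C5, in the reaction as drawn: `N#Cc1ccc([C@H:5]([CH3:4])[O:3][CH:9]=[O:7])cc1>>N#Cc1ccc([CH:5]=[CH2:4])cc1.[O:3]=[CH:9][OH:7]`. The step drawn here, read from left to right, is an ester pyrolysis (syn elimination of an acid from a carboxylic or carbonic ester).

The reactant `[CH3:4][C@H:5]([O:3][CH:9]=[O:7])c1ccc(C#N)cc1` is the formate ester of a secondary benzylic alcohol, and C5 is its one stereocentre, with its configuration fixed in the drawing. The acyl part is a formyl group: C9 bears one hydrogen, the single-bonded O3 and the double-bonded O7, and it carries no carbon substituent. C4 bears three hydrogens, one of them named H4, and its only bond to a heavier atom goes to C5. The benzene ring and the cyano group hold none of the bonds that change.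

As drawn, one bond forms, two break and three change order. The H4-C4 bond breaks and the H4-O7 bond forms, and the hydrogen passes from the methyl carbon to the carbonyl oxygen of the ester. The C5-O3 bond breaks. At the saddle point, the reacting atoms H4, C4, C5, O3, C9 and O7 form a ring of six atoms. On the carbon side, C4-C5 rises to a double bond, giving `[CH2:4]=[CH:5]c1ccc(C#N)cc1`, with C4 a methylene end and C5 bearing the benzene ring and one hydrogen, its stereocentre gone. On the ester side, O3-C9 rises to a double bond and C9-O7 drops to a single bond, giving formic acid, `[O:3]=[CH:9][OH:7]`, with O3 the carbonyl oxygen and O7 the hydroxyl oxygen bearing H4.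

Gas phase, electronic energies, barriers from the reactant at its lowest located minimum; the geometries come from B3LYP-D3(BJ)/def2-SVP. This step's barrier reads 44.3 kcal/mol at B3LYP-D3(BJ)/def2-SVP and 43.1 kcal/mol at B3LYP-D3(BJ)/def2-TZVP, a move by -1.2 kcal/mol. The class's own record, 151 steps computed alike: a median move of -1.1 kcal/mol, eight of ten from -1.7 kcal/mol to 0.0 kcal/mol: this step lies inside that span. The barrier at B3LYP-D3(BJ)/def2-SVP with the class's median added came within 1.1 kcal/mol of the barrier at B3LYP-D3(BJ)/def2-TZVP in eight of ten or more of these steps: allow for as much on a next step of the class. This step's own sum, 43.2 kcal/mol, misses its barrier at B3LYP-D3(BJ)/def2-TZVP by 0.1 kcal/mol: within the allowance; without the median added the miss is 1.2 kcal/mol; this step is one of the 151 steps counted. On the same geometries the more reliable ωB97M-V/def2-TZVP gives this step a barrier of 50.7 kcal/mol.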